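In `[CH2:4]=[O+:9][O-:8].Cc1ccc([CH:7]=[CH2:2])cc1>>Cc1ccc([C@@H:7]2[O:8][O:9][CH2:4][CH2:2]2)cc1`, the reacting carbons C4 and C2 are methylene ends that carry only hydrogen beyond the atoms of the reacting bonds, while C7 carries a para-tolyl group and one hydrogen.

As drawn, from left to right, this step is a 1,3-dipolar cycloaddition of a carbonyl oxide to an alkene.

Two molecules stand on the left. One, `[CH2:4]=[O+:9][O-:8]`, is the parent carbonyl oxide: C4 is doubly bonded to O9, which bears the formal positive charge, and the formal negative charge stands on the terminal oxygen, O8. The other, `Cc1ccc([CH:7]=[CH2:2])cc1`, is para-methylstyrene, with a double bond between C2 and C7 and the methyl group para to C7 on the benzene ring.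

One molecule stands on the right, `Cc1ccc([C@H:7]2[CH2:2][CH2:4][O:9][O:8]2)cc1`, a neutral saturated five-membered ring of three carbons and two oxygens. Two bonds form. C4-C2 forms between the methylene end of the carbonyl oxide and the methylene end of the alkene. O8-C7 forms between the terminal oxygen and the carbon that bears the para-tolyl group. C4-O9 drops to a single bond, and C2-C7 drops to a single bond. Neither formal charge remains on the product side. C7 is drawn there as a stereocentre with one defined configuration.

The two reaction energies told here are taken between the separate, relaxed molecules of the two sides, as the product side's energy less the reactant side's; the class is one in which two molecules become one; energies, geometries and harmonic frequencies alike come from B3LYP-D3(BJ)/def2-SVP, gas phase.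

This step has an electronic reaction energy of -65.6 kcal/mol; with zero-point energy it stands at -60.5 kcal/mol: a correction of +5.1 kcal/mol.

The correction is a change in zero-point energy, the energy that every vibration keeps even at absolute zero: two molecules end as one, so free motion has turned into further vibrations, and the product side holds more zero-point energy.

For the 22,029 computed steps of whatever class in which two molecules become one, the largest with 28 non-hydrogen atoms, the correction has a median of +4.5 kcal/mol, and four in five lie between +3.4 kcal/mol and +5.6 kcal/mol; so a step of no known class is estimated by its electronic reaction energy plus 4.5 kcal/mol, with 1.1 kcal/mol as the margin. That margin comes from the classes counted, most of them cycloadditions, and holds less often outside them.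

In this one class 241 steps are counted: median correction +5.1 kcal/mol, four fifths of them between +4.5 kcal/mol and +5.5 kcal/mol; this step's own correction lies inside that range.

For a further step of the class: add 5.1 kcal/mol to its electronic reaction energy to obtain the one with zero-point energy; margin 0.6 kcal/mol (how far that range reaches from its median); it is the correction's spread that the margin measures: how accurate the reaction energy is at this level is another matter.

The coarser rule, worked on this step, gives -61.1 kcal/mol where the calculation has -60.5 kcal/mol: 0.6 kcal/mol apart, inside the coarser rule's margin of 1.1 kcal/mol.

The class's rule on this step: -65.6 kcal/mol plus 5.1 kcal/mol gives -60.5 kcal/mol, which is the computed value to the tenth; here the class's rule comes nearer.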